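At the reactant end of the path, before any bond has started to change, there are two separate molecules, a nitrile sulfide and an alkyne. The step as drawn is `Clc1ccc([C:9]#[N+:6][S-:4])cc1.C[C:5]#[C:7]C=O>>C[c:5]1[s:4][n:6][c:9](-c2ccc(Cl)cc2)[c:7]1C=O`. The step drawn here, read from left to right, is a 1,3-dipolar cycloaddition of a nitrile sulfide to an alkyne.

The nitrile sulfide `Clc1ccc([C:9]#[N+:6][S-:4])cc1` holds a chain of three atoms, C9, N6 and S4. C9 and N6 are joined by a triple bond as drawn, N6 and S4 by a single bond. N6 carries the formal positive charge and S4 the formal negative charge. C9 bears a para-chlorophenyl ring, and S4 is a terminal atom with no substituent. The neighbours of C9 are N6 and the aryl ring.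

The alkyne `C[C:5]#[C:7]C=O` has its triple bond between C5 and C7. C5 bears a methyl group and C7 bears a formyl group, whose carbon is bonded directly to C7. Neither alkyne carbon carries a hydrogen.

The two ends of the chain each meet one alkyne carbon. C9-C7 forms, joining the aryl-bearing carbon to the formyl-bearing carbon. S4-C5 forms, joining the sulfur to the methyl-bearing carbon. These are the two new bonds, and no bond breaks. C9-N6 and C7-C5 stay in place: each is drawn as a triple bond in the reactants and as a ring bond in the product.

The product `C[c:5]1[s:4][n:6][c:9](-c2ccc(Cl)cc2)[c:7]1C=O` holds a five-membered ring in which sulfur and nitrogen are neighbours. Going round it from S4, the atoms are N6, C9, C7 and C5, and C5 is bonded to S4 again. C7 now has three neighbours: C5, C9 and the formyl carbon. C5 has C7, S4 and the methyl carbon. C9 has N6, C7 and the aryl ring. N6 has C9 and S4, and S4 has N6 and C5. The formal charges on N6 and S4 are gone in the product as drawn. Each of the three ring carbons bears one group, and the chlorine stays on the aryl ring.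

A bond's progress is the share made of its change in Wiberg bond order from end to end of the path; the energies, electronic, in the gas phase, at B3LYP-D3(BJ)/def2-SVP, count from the complex of the two partners. The barrier comes to 15.1 kcal/mol, the reaction energy to -67.3 kcal/mol. The saddle point has C9-C7 at 2.44 Å (bond order 0.18) and S4-C5 at 2.49 Å (bond order 0.32). The 205 steps of its class, computed alike, have a median of 18% for how far the two forming bonds have come at the saddle point, and eight of ten lie between 16% and 20%; here it is 21% on the mean: this step lies at the upper edge of that span, within a point of its end. Up to a reaction energy of -75.4 kcal/mol, their median, these steps make up the more downhill half, with saddle points at a median of 17%; the other half at 19%: in this class the bonds have come less far at the saddle points of the more downhill steps; this step is of the less downhill half. Three classes computed alike, in the order of their median reaction energies, each with that median and with the median of how far the bonds have come at its saddle points: this step's own class, 205 steps: -75.4 kcal/mol, 18%; 68 steps of the kind a [2+2] cycloaddition of two ketenes to a cyclobutane-1,3-dione: -27.8 kcal/mol, 39%; 73 steps of the kind a 1,5-shift of an acyl group between the two oxygens of an enol ester of a 1,3-dicarbonyl compound: +0.3 kcal/mol, 50%. In this step's class the bonds have come within 2 points of the class's median in eight of ten or more of the steps: so much to allow for on a next step of the class; less far the more downhill that next step is. With the geometries unchanged, a better level, ωB97M-V/def2-TZVP, gives this step a reaction energy of -77.2 kcal/mol. At ωB97M-V/def2-TZVP the median reaction energy for this step's class would be about -83 kcal/mol in place of -75.4 kcal/mol.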